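Let us start with what the forecaster could see, and what not. It could see two drawn structures, the bonds that change, and the name of the method and the medium. It could see no energy, no distance and no bond order from the calculation. You are in the same position for the next few minutes.

What is on the page? Partner A is `[Cl-:3]`, which bears Cl3, and partner B is `C/C=C/[CH2:5][Br:9]`, which bears C5 and Br9. The whole reaction is `[Cl-:3].C/C=C/[CH2:5][Br:9]>>C/C=C/[CH2:5][Cl:3].[Br-:9]`. C5 is a methylene carbon, bonded on one side to Br9 and on the other to a carbon of the double bond; a methyl group stands at the other end of that double bond. Cl3-C5 forms and C5-Br9 breaks. Nothing else on the drawing changes.

How did the forecaster go on from there? The forecaster pictured a bimolecular substitution in which the chloride would come in opposite the leaving group. It reasoned that the neighbouring double bond should spread the developing charge at the attacked carbon and so ease the climb. The forecaster thought that the medium would steady the free ion more than the delocalised transition state, and that the cost of bringing two particles together should be added on top. From these considerations it guessed its barrier. For the geometry, the forecaster expected the bond to bromine to be stretched well past its resting length. It expected the new bond to chlorine to be still long, yet shorter than the breaking one, since to the forecaster chlorine was the smaller atom. The forecaster reasoned that two halides of like behaviour should balance each other, so the guessed position of the transition state was central.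

Now you may look at the optimised saddle point. What does it look like? It has a single imaginary frequency of 185i cm-1, and the path has a single stage. Take the forming bond: the structure shows a Cl3-C5 distance of 2.63 Å at the transition state, against a Cl3-C5 distance of 1.87 Å at the product end of the path. The blind forecast of 2.40 Å for Cl3-C5 at the transition state came out 0.23 Å too short. Turn to the breaking bond, which starts with a C5-Br9 distance of 2.03 Å at the reactant end of the path and reaches a C5-Br9 distance of 2.77 Å at the transition state. On this second length, the forecast of 2.45 Å for C5-Br9 came out 0.32 Å too short. The three reacting atoms make an angle Cl3-C5-Br9 of 155° at the transition state.

How high is the climb? A word on conventions is needed here: barriers are counted from the separated molecules; the geometries were optimised in that medium too; unless something else is named they are given in free energy (low modes after Grimme, 1 M), in a conductor-like polarizable continuum model of acetonitrile, at ωB97M-V/def2-TZVP//B3LYP-D3(BJ)/ma-def2-SVP (with p functions on hydrogen). You can split the electronic part between the two molecules: the 0.0 kcal/mol of electronic energy to distort partner A, the 14.1 kcal/mol of electronic energy to distort partner B and the electronic interaction energy of -5.1 kcal/mol between them add up to the barrier of 9.0 kcal/mol in electronic energy above the separated molecules at B3LYP-D3(BJ)/ma-def2-SVP (with p functions on hydrogen) in a conductor-like polarizable continuum model of acetonitrile. The medium has its say as well, for going from the gas phase to a conductor-like polarizable continuum model of acetonitrile at B3LYP-D3(BJ)/ma-def2-SVP (with p functions on hydrogen), both on the geometries optimised in a conductor-like polarizable continuum model of acetonitrile, in electronic energy, raises the barrier, counted from the separated molecules, by 15.1 kcal/mol. The reaction as a whole has a reaction energy in free energy (low modes after Grimme, 1 M) between the separate, relaxed molecules of the two sides at ωB97M-V/def2-TZVP//B3LYP-D3(BJ)/ma-def2-SVP (with p functions on hydrogen) in a conductor-like polarizable continuum model of acetonitrile that comes to -5.6 kcal/mol. Does the choice of functional matter? M06-2X gives a barrier in free energy (low modes after Grimme, 1 M) above the separated molecules at M06-2X/def2-TZVP//B3LYP-D3(BJ)/ma-def2-SVP (with p functions on hydrogen) in a conductor-like polarizable continuum model of acetonitrile that comes to 18.7 kcal/mol. The reference value of this lecture is a barrier in free energy (low modes after Grimme, 1 M) above the separated molecules at ωB97M-V/def2-TZVP//B3LYP-D3(BJ)/ma-def2-SVP (with p functions on hydrogen) in a conductor-like polarizable continuum model of acetonitrile that comes to 17.7 kcal/mol. The blind forecast of 17.5 kcal/mol for the barrier in free energy (low modes after Grimme, 1 M) above the separated molecules at ωB97M-V/def2-TZVP//B3LYP-D3(BJ)/ma-def2-SVP (with p functions on hydrogen) in a conductor-like polarizable continuum model of acetonitrile came out 0.2 kcal/mol too low, which counts as a hit.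

One question is left: how far have the two bonds come at the saddle point? Another convention comes in at this point: by bond order is meant the Wiberg bond order in the IAO basis, by charge the IAO charge, at B3LYP-D3(BJ)/ma-def2-SVP (with p functions on hydrogen). The calculation finds a bond order of 0.26 for Cl3-C5 at the transition state and a bond order of 0.28 for C5-Br9. Set against their end values, Cl3-C5 has covered 28% of the way to its product bond order, while C5-Br9 has covered 69% of the way to its product bond order. You also have the mean: on average the two forming and breaking bonds stand at 49% of their change in bond order. As to where the saddle point lies along the path, the blind forecast that the transition state would be central holds: the transition state is central.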